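In `O=[C:3]1O[NH:8][NH:1][CH2:2]1>>[NH:1]=[CH2:2].O=[C:3]1O[NH:8]1` the reacting carbon C3 is a carbonyl carbon that also carries a ring oxygen, C2 next to it is a methylene carbon, and N1 and N8 are neighbouring nitrogens that each bear one hydrogen, with that same ring oxygen bound to N8. What changes in this step is this: a carbon-nitrogen bond forms, a carbon-carbon bond breaks, a nitrogen-nitrogen bond breaks and a carbon-nitrogen single bond becomes a double bond; the class of this step holds steps that start from one molecule, taken from a public data set and computed anew, that share one pattern of such changes with it. Of a structure only the changing bonds, and which of them have an atom in common, decide on membership; 9 non-hydrogen atoms is the largest member's size. The reactant is one molecule, a five-membered ring whose ring atoms are, in order, C3, the oxygen, N8, N1 and C2. Beyond the carbonyl oxygen, the ring carries nothing but hydrogen atoms. C2-C3 breaks and N8-N1 breaks, which opens the ring at two places and parts the atoms into two sets: C2 with N1, and C3 with the oxygen and N8. N8-C3 forms, and C2-N1 rises to a double bond. At the saddle point N8, C3, C2 and N1 form a ring of four atoms. One product is an imine with a methylene end, in which N1 now has C2 as its sole neighbour besides one hydrogen. The other product holds a new three-membered ring of C3, the oxygen and N8, with the carbonyl oxygen on C3 and one hydrogen on N8. B3LYP-D3(BJ)/def2-SVP for energies, geometries and harmonic frequencies alike, an ideal gas at 298.15 K and 1 atm; in this class one molecule passes through the saddle point, and barriers count from the minimum at the reactant end of the path. A Gibbs free energy of activation adds to the electronic barrier the changes in zero-point energy, thermal enthalpy and, times minus the temperature, entropy. This step's barrier goes from 86.7 kcal/mol in electronic energy to 82.2 kcal/mol in free energy: by -4.5 kcal/mol. Taken alone the entropy term amounts to -0.7 kcal/mol; with one molecule, translation is kept and rotation nearly so, and what changes is vibration. 55 steps counted for the class: a median correction of -2.7 kcal/mol, four in five between -4.3 kcal/mol and -1.0 kcal/mol; this step's correction lies under that range. Taking 2.7 kcal/mol off the electronic barrier of each of these steps gave the one in free energy to within 1.7 kcal/mol in at least four cases in five: the margin to keep. Checked on this step itself: 84.0 kcal/mol from the rule, 82.2 kcal/mol from the calculation, a distance of 1.8 kcal/mol, outside the margin.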